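Start with what hangs on the chain in `C[C:2]#[N+:7][CH-:6][C:5](C(F)F)=[CH2:1]>>C[C:2]1=[N:7][CH:6]=[C:5](C(F)F)[CH2:1]1`. As drawn, from left to right, this step is a 1,5-electrocyclisation of a C-vinyl nitrile ylide.

The reactant, `[CH2:1]=[C:5]([CH-:6][N+:7]#[C:2]C)C(F)F`, is open-chain: a run of five reacting atoms, C2, N7, C6, C5 and C1, with no ring anywhere. At one end, C2 carries a methyl group and is triple-bonded to N7. N7 bears the formal positive charge and has no substituent of its own, being bonded to C2 and C6 alone. C6 carries one hydrogen and bears the formal negative charge. Next along the chain, C5 has no hydrogen: it carries a difluoromethyl group and is double-bonded to C1. C1 is a plain methylene end, with two hydrogens and nothing else. The two fluorines therefore stand on the carbon attached to C5, and neither of them is on a reacting atom.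

The two ends of the chain have to meet. C2-C1 is the one new bond that forms, and no bond breaks. C5-C1 drops to a single bond. C6-C5 rises to a double bond. C2-N7, drawn triple in the reactant, is drawn double in the product.

The product, `C[C:2]1=[N:7][CH:6]=[C:5](C(F)F)[CH2:1]1`, is a neutral five-membered ring with one nitrogen in it. The formal charges are gone, C1 is now a ring methylene between C2 and C5, and C2 keeps its methyl group, as C5 keeps its difluoromethyl group.

Barriers from the reactant at its lowest located minimum, in electronic energy, in the gas phase, on geometries optimised at B3LYP-D3(BJ)/def2-SVP. This step's barrier is 13.6 kcal/mol at B3LYP-D3(BJ)/def2-SVP and 12.6 kcal/mol at B3LYP-D3(BJ)/def2-TZVP: it moves by -1.0 kcal/mol. Eight of ten of the 66 steps of its class computed alike show a move between -1.2 kcal/mol and -0.5 kcal/mol, with a median of -0.7 kcal/mol: this step lies inside that span. For a next step of this class computed alike: add the class's median to the barrier at B3LYP-D3(BJ)/def2-SVP and allow for 0.5 kcal/mol: in eight of ten or more of these steps the sum lay that near the barrier at B3LYP-D3(BJ)/def2-TZVP. For this step too the sum came within the allowance: 12.9 kcal/mol, 0.3 kcal/mol from its barrier at B3LYP-D3(BJ)/def2-TZVP; with nothing added the two barriers lie 1.0 kcal/mol apart; this step is one of the 66 steps counted.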